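A forecaster working blind had the structures in view, together with the bonds that change, the level, the medium and the question asked; it had no energy, no length, no bond order and no frequency from the calculation. The step before it is `COC[C:2](=[O:9])[SiH2:5]C>>COC[C:2][O:9][SiH2:5]C`. In the reactant, C2 is a carbonyl carbon, double-bonded to O9 and joined to Si5 on one side and to a methylene carbon on the other. That methylene carbon carries the methoxy group, and Si5 carries a methyl group and two hydrogens. Neither structure contains a ring. In the product, O9 stands between C2 and Si5, while C2 has two bonds, one to O9 and one to the methylene carbon. The Si5-O9 bond forms and the Si5-C2 bond breaks in the same step, and C2-O9 drops to a single bond. The step drawn here, read from left to right, is a 1,2-shift of silicon from carbon to oxygen in an acylsilane.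

The forecaster pictured Si5 partly bonded to both C2 and O9 at the saddle point. It reasoned that the affinity of silicon for oxygen and a relatively weak silicon-carbon bond would push the step forward, and that the lost carbonyl double bond and the divalent carbon would oppose it. The forecaster expected the product carbene to lie well above the reactant. The forecaster concluded that the transition state should resemble the product. It expected a late transition state, with Si5-C2 considerably stretched and Si5-O9 already fairly short. The forecaster inferred a value for the barrier and for each of the two lengths from that picture.

The calculation starts the account with the shape of the path. The path has a single stage, and its saddle point has a single imaginary frequency of 169i cm-1. In that motion, Si5-O9 makes up 42% of the stretching of the two forming and breaking bonds in the imaginary mode, and Si5-C2 makes up 58% of the stretching of the two forming and breaking bonds in the imaginary mode. Now the geometry, beginning with the bond that breaks. The optimised path begins with Si5-C2 at 1.95 Å at the reactant end of the path and reaches Si5-C2 at 2.04 Å at the transition state. The forecast of 2.30 Å for Si5-C2 was 0.26 Å too long. The bond that forms comes next. The new link has Si5-O9 at 1.74 Å at the product end of the path, while the saddle point carries Si5-O9 at 1.86 Å at the transition state. The forecast of 1.92 Å for Si5-O9 was 0.06 Å too long, which counts as a hit.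

Lengths give one view of the saddle point, and the electrons give another. Here, by bond order is meant the Wiberg bond order in the IAO basis, by charge the IAO charge, at B3LYP-D3(BJ)/def2-SVP. The saddle point has a bond order of 0.42 for Si5-O9 at the transition state, a bond order of 0.49 for Si5-C2 and a bond order of 1.61 for C2-O9. On the migrating atom, the charges run from 0.71 e on Si5 at the reactant end of the path to 0.96 e on Si5 at the transition state. On the carbonyl oxygen, the comparison sets -0.37 e on O9 at the reactant end of the path beside -0.45 e on O9 at the transition state. The position of the saddle point along the path is the next question. Si5-O9 stands at 59% of its change in bond order, and Si5-C2 stands at 46% of its change in bond order. On average the two forming and breaking bonds stand at 52% of their change in bond order, with a synchronicity of 0.87 at the transition state. The blind forecast that the transition state would be late does not hold: the transition state is central.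

That leaves the energy of the step. Unless the sentence names something else, read every energy as electronic energy at ωB97X-D/def2-SVP on geometries from B3LYP-D3(BJ)/def2-SVP in the gas phase and every barrier as measured from the reactant at its lowest located minimum. The two ends of the path are separated by a reaction energy of 35.1 kcal/mol in electronic energy between the reactant and the product, each at its lowest located minimum at ωB97X-D/def2-SVP//B3LYP-D3(BJ)/def2-SVP in the gas phase. For a polar continuum, going from the gas phase to the SMD (solvation model based on density) continuum model of acetonitrile at B3LYP-D3(BJ)/def2-SVP, in electronic energy, moves the barrier, counted from the reactant at its lowest located minimum, by 0.0 kcal/mol: the two values count as about the same. For a nonpolar one, going from the gas phase to the SMD (solvation model based on density) continuum model of toluene at B3LYP-D3(BJ)/def2-SVP, in electronic energy, moves the barrier, counted from the reactant at its lowest located minimum, by 0.3 kcal/mol: the two values count as about the same. Across the functionals and basis sets, on the geometries optimised at B3LYP-D3(BJ)/def2-SVP, the saddle point's and those of the minima on both sides, the barrier in electronic energy above the reactant at its lowest located minimum in the gas phase comes to 39.5 kcal/mol at B3LYP-D3(BJ)/def2-SVP, 35.4 kcal/mol at B3LYP-D3(BJ)/def2-TZVP, 32.2 kcal/mol at ωB97M-V/def2-TZVP, 38.9 kcal/mol at ωB97X-D/6-311+G(d,p) and 39.2 kcal/mol at ωB97X-D/def2-SVP. The blind forecast of 31.0 kcal/mol for the barrier in electronic energy above the reactant at its lowest located minimum at ωB97X-D/def2-SVP//B3LYP-D3(BJ)/def2-SVP in the gas phase was 8.2 kcal/mol too low. With the geometries unchanged, a better level, ωB97M-V/def2-TZVP, gives this step a reaction energy of +27.5 kcal/mol.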